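Two molecules stand on the left of `COC[C:8]#[N+:6][N-:3]C.CN(C)[C:1]#[N:2]>>COC[c:8]1[n:6][n:3](C)[c:1](N(C)C)[n:2]1`. In the first, a chain of three atoms runs C8, N6, N3. C8 carries a methoxymethyl group and is triply bonded to N6; N3 carries a methyl group and the negative formal charge; N6, with the positive formal charge, stands between them. In the second molecule, C1 carries a dimethylamino group and is triply bonded to N2, which bears no substituent. Two bonds form, C8-N2 and N3-C1, and each joins one end of the chain to one atom of the cyano group. In the product as drawn, the methyl group and the dimethylamino group stand on neighbouring ring atoms. The step drawn here, read from left to right, is a 1,3-dipolar cycloaddition of a nitrile imine to a cyano group.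

The saddle point of this step and the minima on both sides were optimised at B3LYP-D3(BJ)/def2-SVP in the gas phase. At that saddle point the reacting atoms form a ring of five atoms. Every other level in this discussion is a single point on those structures. How high is the barrier at the level of the optimisation? What does each single point do to that number, and in which direction? And how far apart do the two ends of the step lie at each level?

For the energies that now enter, unless the sentence names something else, read every energy as electronic energy at B3LYP-D3(BJ)/def2-SVP in the gas phase and every barrier as measured from the separated molecules. Four single points stand beside the optimisation, and their shifts come ahead of their barriers. For the first of them, in electronic energy in the gas phase, the change from B3LYP-D3(BJ)/def2-SVP to B3LYP/6-31G(d)//B3LYP-D3(BJ)/def2-SVP raises the barrier, counted from the separated molecules, by 6.3 kcal/mol. The second single point takes another functional on that basis set: in electronic energy in the gas phase, the change from B3LYP-D3(BJ)/def2-SVP to M06-2X/6-31G(d)//B3LYP-D3(BJ)/def2-SVP raises the barrier, counted from the separated molecules, by 1.6 kcal/mol. The third has that functional with another basis set: in electronic energy in the gas phase, the change from B3LYP-D3(BJ)/def2-SVP to M06-2X/6-311+G(d,p)//B3LYP-D3(BJ)/def2-SVP raises the barrier, counted from the separated molecules, by 3.0 kcal/mol. The fourth takes a further functional on the basis set of the third: in electronic energy in the gas phase, the change from B3LYP-D3(BJ)/def2-SVP to ωB97X-D/6-311+G(d,p)//B3LYP-D3(BJ)/def2-SVP raises the barrier, counted from the separated molecules, by 3.6 kcal/mol.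

Now the barriers themselves, in the same sequence. The optimisation's own level gives the step a barrier of 2.3 kcal/mol above the separated molecules, in electronic energy at B3LYP-D3(BJ)/def2-SVP in the gas phase. The first single point assigns the same saddle point a barrier of 8.6 kcal/mol above the separated molecules, in electronic energy at B3LYP/6-31G(d)//B3LYP-D3(BJ)/def2-SVP in the gas phase. The second yields a barrier of 3.9 kcal/mol above the separated molecules, in electronic energy at M06-2X/6-31G(d)//B3LYP-D3(BJ)/def2-SVP in the gas phase. With the third, the calculation arrives at a barrier of 5.3 kcal/mol above the separated molecules, in electronic energy at M06-2X/6-311+G(d,p)//B3LYP-D3(BJ)/def2-SVP in the gas phase. The fourth closes the series with a barrier of 5.9 kcal/mol above the separated molecules, in electronic energy at ωB97X-D/6-311+G(d,p)//B3LYP-D3(BJ)/def2-SVP in the gas phase.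

The two ends of the step remain. The optimisation's own level gives a reaction energy of -85.6 kcal/mol between the separate, relaxed molecules of the two sides, in electronic energy at B3LYP-D3(BJ)/def2-SVP in the gas phase. The first single point yields a reaction energy of -77.9 kcal/mol between the separate, relaxed molecules of the two sides, in electronic energy at B3LYP/6-31G(d)//B3LYP-D3(BJ)/def2-SVP in the gas phase. From the second comes a reaction energy of -92.2 kcal/mol between the separate, relaxed molecules of the two sides, in electronic energy at M06-2X/6-31G(d)//B3LYP-D3(BJ)/def2-SVP in the gas phase. The third has a reaction energy of -87.2 kcal/mol between the separate, relaxed molecules of the two sides, in electronic energy at M06-2X/6-311+G(d,p)//B3LYP-D3(BJ)/def2-SVP in the gas phase. The fourth gives a reaction energy of -88.3 kcal/mol between the separate, relaxed molecules of the two sides, in electronic energy at ωB97X-D/6-311+G(d,p)//B3LYP-D3(BJ)/def2-SVP in the gas phase.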